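The five-membered ring of `CC(C)(C)[C:9]1=[CH:4][C@H:2](C)[S:1](=O)(=O)[CH2:7]1` is built from S1, C2, C4, C9 and C7. S1 carries two oxygen atoms, and its only bonds to carbon go to C2 and C7. C2 stands next to sulfur and carries a methyl group and one hydrogen; it is the one stereocentre of the ring as drawn. C7, the other neighbour of sulfur, is a methylene with no further substituent. The tert-butyl group stands on C9, which is bonded to C7 and double-bonded to C4. C4 carries one hydrogen and links that double bond to C2. The whole change is drawn as `CC(C)(C)[C:9]1=[CH:4][C@H:2](C)[S:1](=O)(=O)[CH2:7]1>>CC(C)(C)[C:9](/[CH:4]=[CH:2]/C)=[CH2:7].O=[S:1]=O`. As drawn, from left to right, this step is a cheletropic loss of sulfur dioxide from a 3-sulfolene to a diene. The two products are the diene `C=C(/C=C/C)C(C)(C)C` and sulfur dioxide, `O=S=O`.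

Read bond by bond, the drawing gives the following changes. C2-S1 and C7-S1 break. C2-C4 rises to a double bond and C9-C7 rises to a double bond, while C4-C9 drops to a single bond. The two oxygen atoms stay on S1 and leave with it. The methyl group remains on C2 and the tert-butyl group remains on C9.

From these structures one would expect the two carbon-sulfur bonds to go in one event with no intermediate. The ring double bond should shift into the diene as they lengthen. The forecaster reasoned from the electron count that the path should run through a single transition state in one stage. The two ends of the ring would differ, with C2 secondary and C7 primary. The forecaster thought that a secondary carbon should carry the partial radical or carbanion-like character of a stretching bond better than a primary one; that is right for a radical but mistaken for a carbanion, which an extra alkyl group usually destabilises. The forecaster concluded that C2-S1 should change before C7-S1 within that one step. The forecaster judged that the transition state should be central, with both carbon-sulfur bonds stretched at that point. The forecaster assumed that the barrier should be that of a ring opened by heating, and it thought that the secondary carbon at C2 should bring that barrier down slightly. The forecaster reasoned that the tert-butyl group on C9 should bring it down a little further.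

To follow the path from the reactant end, two conventions come first. For the energies, barriers are counted from the minimum at the reactant end of the path; unless something else is named they are given in electronic energy, in the gas phase, at B3LYP-D3(BJ)/def2-SVP. For the bonds, the charges are IAO charges and the bond orders are of Wiberg's kind, in the IAO basis.

The atoms to look at are S1 and the two ring carbons bonded to it. 26% into the stretch of the path in which the bonds change, the electronic energy at B3LYP-D3(BJ)/def2-SVP in the gas phase stands at 13.6 kcal/mol above the minimum at the reactant end of the path; C2-S1 is 2.09 Å long (bond order 0.56), C7-S1 is 1.89 Å long (0.69).

Where on the path does the saddle point stand, and how high is it? The transition state lies at 56% of the stretch of the path in which the bonds change. The blind forecast that the transition state would be central holds: judged by how far the bond changes have come, the transition state is central. The climb to that point comes out as a 20.5 kcal/mol barrier in electronic energy above the minimum at the reactant end of the path at B3LYP-D3(BJ)/def2-SVP in the gas phase. Beside it stands a 34.4 kcal/mol barrier in electronic energy above the minimum at the reactant end of the path at ωB97M-V/def2-TZVP//B3LYP-D3(BJ)/def2-SVP in the gas phase. On the height of the saddle point, the blind forecast of 32.0 kcal/mol for the barrier in electronic energy above the minimum at the reactant end of the path at B3LYP-D3(BJ)/def2-SVP in the gas phase came out 11.5 kcal/mol too high.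

The next question concerns the two carbon-sulfur bonds: do they give way one after the other? C2-S1 is half changed at 48% of the stretch of the path in which the bonds change, and C7-S1 is half changed at 59% of that stretch. As to the sequence, the blind forecast that C2-S1 would change before C7-S1 along the path has the numbers leaning in its favour: they put C2-S1 ahead, though not by enough on every measure for a firm call.

Beyond the saddle point, the same two bonds at sulfur are again the place to look. 74% into the stretch of the path in which the bonds change, the electronic energy at B3LYP-D3(BJ)/def2-SVP in the gas phase stands at 17.4 kcal/mol above the minimum at the reactant end of the path; C2-S1 is 2.61 Å long (bond order 0.13), C7-S1 is 2.39 Å long (0.24). The point at 74% of that stretch is not the path's end: its energy stands 14.0 kcal/mol above the minimum at the product end of the path. The step has a reaction energy of 3.4 kcal/mol in electronic energy between the minima at the two ends of the path at B3LYP-D3(BJ)/def2-SVP in the gas phase. The blind forecast that the path would run in one stage holds: the path has a single stage. On the same geometries the more reliable ωB97M-V/def2-TZVP gives this step a reaction energy of +16.3 kcal/mol.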